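In `O=[C:2]=[CH:3]/[CH:5]=[C:1](/c1ccc(Cl)cc1)[CH:9]=[CH2:4]>>O=[C:2]1[CH2:4][CH:9]=[C:1](c2ccc(Cl)cc2)[CH:5]=[CH:3]1`, one reacting atom, C2, is the central carbon of a ketene: it carries the oxygen by a double bond and is doubly bonded to C3 on its other side. The other reacting atom, C4, is the methylene end of a vinyl group and is doubly bonded to C9. As drawn, from left to right, this step is a six-electron ring closure of a dienylketene to a cyclohexa-2,4-dienone. The reactant is an open chain of six carbons, C2, C3, C5, C1, C9 and C4, with C2 and C4 as its two ends. C3, C5 and C9 each bear one hydrogen. C1 bears a para-chlorophenyl group and is joined to C5 by a double bond and to C9 by a single bond. The product is a six-membered cyclic ketone, with C2 as its carbonyl carbon, C4 as a ring methylene between C2 and C9, and C1 opposite C2 in the ring. The new bond C2-C4 closes this ring, and no bond breaks. C2-C3, C5-C1 and C9-C4 each drop to a single bond. C3-C5 and C1-C9 each rise to a double bond. Both levels are run on one set of geometries, from B3LYP-D3(BJ)/def2-SVP; the comparison is of electronic energies in the gas phase; reaction energies are differences between the minima at the two ends of the path. From M06-2X/def2-TZVP to ωB97M-V/def2-TZVP this step's reaction energy goes from -26.8 kcal/mol to -28.8 kcal/mol, a shift of -2.0 kcal/mol. Over 67 counted steps of this class, the shift has a median of -2.0 kcal/mol, eight of ten from -2.4 kcal/mol to -1.8 kcal/mol; among those counted, this step lies inside that span. As to a further step of the class, take 2.0 kcal/mol off its reaction energy at M06-2X/def2-TZVP to estimate the one at ωB97M-V/def2-TZVP, usually to within 0.4 kcal/mol (how far that span reaches from its median); such a margin covers the move from one level to the other and says nothing of the error left at the second. On this step -26.8 kcal/mol less 2.0 kcal/mol gives -28.8 kcal/mol, which is the value computed at ωB97M-V/def2-TZVP to the tenth.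

How often such an estimate holds was counted on some computed cases of the class; for further cases it may hold less often.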